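Start with the ring of five reacting atoms at the saddle point of this step, and read them off the reaction as drawn: `C/[N+:2]([O-:1])=[CH:6]/c1cccs1.CC(=O)[C:9]#[CH:5]>>CC(=O)[C:9]1=[CH:5][O:1][N:2](C)[C@H:6]1c1cccs1`. Can you find them? On the left, O1 is bonded to N2, and N2 to C6, the carbon that carries the thiophene ring. N2 also carries a methyl group, and it bears the formal positive charge, while O1 bears the negative one. The other partner brings C9 and C5, the two carbons of the triple bond: C9 carries the acetyl group, C5 a hydrogen. What has to happen to get from left to right? Two bonds form: C6-C9 and O1-C5. C6-N2 drops to a single bond, and C9-C5 is drawn triple on the left and double on the right. The step drawn here, read from left to right, is a 1,3-dipolar cycloaddition of a nitrone to an alkyne.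

Now the open questions. How high is the barrier to this saddle point? What reaction energy lies between the two ends of the path? And how far do those numbers differ from one level to another? The structures themselves come from B3LYP-D3(BJ)/def2-SVP: the saddle point and the minima on both sides were optimised there, and each other level you meet here is a single point on those structures. What follows is electronic energy at B3LYP-D3(BJ)/def2-SVP in the gas phase, with each barrier counted from the complex of the two partners, wherever nothing else is named. For the climb, the calculation gives a barrier that comes to 16.6 kcal/mol in electronic energy above the complex of the two partners at B3LYP-D3(BJ)/def2-SVP in the gas phase. For the whole step, it finds a reaction energy of -38.3 kcal/mol in electronic energy between the minima at the two ends of the path at B3LYP-D3(BJ)/def2-SVP in the gas phase.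

Move on to a second level and ask the same two questions. On those geometries, the calculation returns a barrier that comes to 16.6 kcal/mol in electronic energy above the complex of the two partners at M06-2X/6-31G(d)//B3LYP-D3(BJ)/def2-SVP in the gas phase. For the whole step, you read a reaction energy of -45.2 kcal/mol in electronic energy between the minima at the two ends of the path at M06-2X/6-31G(d)//B3LYP-D3(BJ)/def2-SVP in the gas phase. How does that barrier stand against the geometry's own level? From B3LYP-D3(BJ)/def2-SVP to M06-2X/6-31G(d)//B3LYP-D3(BJ)/def2-SVP the barrier, counted from the complex of the two partners, moves by 0.0 kcal/mol: the two values count as about the same; both barriers are in electronic energy in the gas phase.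

Now a third level, with the same geometries underneath. What does the climb come to here? You find a barrier that comes to 14.1 kcal/mol in electronic energy above the complex of the two partners at PBE0-D3(BJ)/def2-SVP//B3LYP-D3(BJ)/def2-SVP in the gas phase. The step as a whole carries a reaction energy of -46.7 kcal/mol in electronic energy between the minima at the two ends of the path at PBE0-D3(BJ)/def2-SVP//B3LYP-D3(BJ)/def2-SVP in the gas phase. And the shift? With B3LYP-D3(BJ)/def2-SVP as the reference, PBE0-D3(BJ)/def2-SVP//B3LYP-D3(BJ)/def2-SVP gives a barrier, counted from the complex of the two partners, that is 2.5 kcal/mol lower, in electronic energy in the gas phase.

One level remains. On the same geometries, you now read a barrier that comes to 19.9 kcal/mol in electronic energy above the complex of the two partners at ωB97X-D/def2-TZVP//B3LYP-D3(BJ)/def2-SVP in the gas phase. The step as a whole comes with a reaction energy of -40.7 kcal/mol in electronic energy between the minima at the two ends of the path at ωB97X-D/def2-TZVP//B3LYP-D3(BJ)/def2-SVP in the gas phase. What is the shift this time? With B3LYP-D3(BJ)/def2-SVP as the reference, ωB97X-D/def2-TZVP//B3LYP-D3(BJ)/def2-SVP gives a barrier, counted from the complex of the two partners, that is 3.3 kcal/mol higher, in electronic energy in the gas phase.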